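We put the whole structure on the board: `Cn1nc[c:2]2c1ncc(C(=O)N1CCN(S(C)(=O)=O)CC1)[c:7]2[N:1]1[CH2:9][CH2:8][C:6]([CH3:3])([C:5]#N)[CH2:4][CH2:10]1`. We start at the far end, where a methylsulfonyl group sits on a piperazine nitrogen. The other piperazine nitrogen carries an amide carbonyl, and that carbonyl joins the pyridine ring of the fused bicycle, whose pyrazole ring bears an N-methyl group. We walk along the pyridine ring to C7, which lies between the amide-bearing carbon and the fusion carbon C2. From C7 we step to N1, and there the moving part begins: the saturated ring N1-C9-C8-C6-C4-C10, closed by the C10-N1 bond, with methyl C3 and nitrile carbon C5 both on C6. What happens here is a piperidine ring moving out of its chair. C3 on C6 is equatorial and C5 on C6 is axial in the starting chair. A chair with an axial group need not be the lower of the ring's two chairs. The energies and geometries are those of OrbMol v2, which is a neural network potential.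

The forecaster, with only the drawing and the motion, began from a plain saturated ring, whose crest comes where several ring torsions pass near eclipsing and which then settles into a twist form. It judged that the thin, linear nitrile left the starting chair little syn-axial strain to lose, so the move gained almost no relief at C6. It reasoned that the geminal pair made passage past eclipsing around C8-C6 and C6-C4 a little harder, each torsion carrying a substituted carbon, and this nudged the barrier up slightly. It saw that a twist form could place both groups in roughly isoclinal positions and avoid a serious flagpole contact. At the other end, it placed N1 between the fused pyrazole ring at C2 and the bulky amide carbonyl ortho to C7, with the ring turned away from the aromatic plane and the methylene hydrogens beside N1 rubbing against these neighbours. A twist form, it argued, could ease that crowding and let nitrogen relax, which lowered the end point a fraction and offset part of the crest penalty. It committed to a near-normal barrier and a slightly reduced twist energy.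

Now we turn to the calculation. The potential was trained to match ωB97M-V with def2-TZVPD. We follow the ring atoms along the path. The ring starts as a chair and finishes as a boat-like form. The sum of the three bond angles at N1 goes from about 355° in the chair to 359° in the transition state and to about 360° in the boat-like form. A turn about C7-N1 comes with the motion, and the twist about C7-N1 (zero when flat) is about 15° at the saddle. Gas-phase electronic energy is meant, measured from the starting form. The path crosses an 8.9 kcal/mol barrier. The path was traced from a single initial conformer. The step ends 3.8 kcal/mol above its start, which leaves a return barrier of 5.1 kcal/mol. On the barrier the forecaster said 10.5 kcal/mol, which is 1.6 kcal/mol too high. On end minus start the forecaster said 5.3 kcal/mol, which is 1.5 kcal/mol too high. This is the first leg of a ring inversion; the way on to the other chair was not computed.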